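The forecaster had the drawn structures, the list of bonds that change and the method, and had no number of the calculation to lean on. The reactant is `N[C:3](C(O)C[CH3:8])=[O:1]` and the product is `N[C:3]1([OH:1])C(O)C[CH2:8]1`. Between the two drawings C8-C3 forms, O1-H8 forms and C8-H8 breaks, and C3-O1 drops to a single bond. The four reacting atoms C3, O1, H8 and C8 make up a ring at the saddle point, and the product holds a four-membered carbon ring that includes C3 and C8. C3 carries the amino group on both sides, and the neighbouring carbon carries a hydroxyl group.

From these drawings the forecaster reasoned toward a height for the barrier. The forecaster argued that the hydrogen would have to come off a methyl carbon with no neighbouring group to help. It reasoned that an amide oxygen should be a reluctant acceptor for that hydrogen. The forecaster thought that the tight four-centre arrangement would add to the cost. The forecaster reasoned that the product should lie above the reactant in energy, since a small ring would be made and the amide's conjugation would be given up. On the look of the saddle point, the forecaster inferred that it should be late, because the product was expected to be the side of greater energy. The forecaster pictured a stretched bond from C8 to H8 and a bond from O1 to H8 that would be fairly well formed, and it guessed a length for each.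

The geometry is the place to begin with the calculation. The saddle point shows C8-C3 at 2.43 Å and O1-H8 at 1.05 Å and C8-H8 at 1.87 Å at the transition state. A word on terms comes next: by bond order is meant the Wiberg bond order in the IAO basis, by charge the IAO charge, at B3LYP-D3(BJ)/def2-SVP on the data set's geometries. For the hydrogen's two partners, the calculation gives C8-H8 with a bond order of 0.21 at the transition state and O1-H8 with a bond order of 0.59. For the ring closure, the bond order of C8-C3 at the transition state, 0.22, is smaller than that of O1-H8, 0.59. The carbonyl bond appears as C3-O1 with a bond order of 1.19 at the transition state. On how much of its change each bond has made: C8-H8 has made 78% of its change in bond order, and O1-H8 has made 69% of its change in bond order. For the carbon-carbon bond, C8-C3 has made 23% of its change in bond order. The calculation adds that on average the three forming and breaking bonds stand at 56% of their change in bond order. The charges at the two ends of the bond that closes the ring come out as C8 with a charge of -0.65 e and C3 with a charge of 0.43 e.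

The energies need their convention stated: what follows is electronic energy at B3LYP-D3/TZVP in the gas phase wherever nothing else is named, with each barrier counted from the reactant as the data set optimised it on its own. The energies are the RGD1 data set's own, at B3LYP-D3/TZVP; the set assigned the saddle point to this reaction with a trained classifier and reports no path followed from it at a DFT level; bond orders and charges are ours, at B3LYP-D3(BJ)/def2-SVP on the data set's geometries. For the forward step the calculation gives an 87.1 kcal/mol barrier in electronic energy at B3LYP-D3/TZVP in the gas phase (above the reactant as the data set optimised it on its own). Between the two sides it gives a reaction energy of 35.4 kcal/mol in electronic energy at B3LYP-D3/TZVP in the gas phase (between the molecules of the two sides, each as the data set optimised it on its own). For the way back it gives a 51.7 kcal/mol reverse barrier in electronic energy at B3LYP-D3/TZVP in the gas phase (above the product as the data set optimised it on its own).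

The verdicts can now be taken item by item. On the height: the blind forecast of 88.0 kcal/mol for the barrier in electronic energy at B3LYP-D3/TZVP in the gas phase (above the reactant as the data set optimised it on its own) came out 0.9 kcal/mol too high, which counts as a hit. On the character of the saddle point: the blind forecast that the transition state would be late does not hold: this is a central transition state. On the bond to oxygen: the blind forecast of 1.25 Å for O1-H8 at the transition state came out 0.20 Å too long. On the bond to carbon: the forecast of 1.45 Å for C8-H8 came out 0.42 Å too short.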